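`Br/[CH:3]=[CH:6]/[CH:2]=[CH2:1].O=C[C:5](Br)=[CH2:8]`

Student: When someone quotes the barrier of this cycloaddition, which number do they mean?

Tutor: Look at the ring of six atoms in which the bonds change, running C1, C2, C6, C3, C5, C8 and back to C1. The diene `Br/[CH:3]=[CH:6]/[CH:2]=[CH2:1]` brings four of these atoms, and `O=C[C:5](Br)=[CH2:8]` brings C5 and C8. C1-C8 forms and C3-C5 forms, which closes the six-membered ring of `O=C[C@@:5]1(Br)[C@H:3](Br)[CH:6]=[CH:2][CH2:1][CH2:8]1`. C2-C6 rises to a double bond. C1-C2 drops to a single bond, C6-C3 drops to a single bond, and C8-C5 drops to a single bond. The saddle point is the exo one, with the diene s-cis.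

How high does it lie, and how does the answer depend on the kind of energy and on the level of theory? A convention comes before any number: barriers are counted from the separated molecules; unless something else is named they are given in electronic energy, in the gas phase, at ωB97M-V/def2-TZVP//B3LYP-D3(BJ)/def2-SVP. Under that convention the calculation finds a 16.1 kcal/mol barrier in electronic energy above the separated molecules at ωB97M-V/def2-TZVP//B3LYP-D3(BJ)/def2-SVP in the gas phase.

Now walk through the kinds of energy. Adding the vibrational ground state leads to a 17.9 kcal/mol barrier in electronic energy with zero-point energy above the separated molecules at ωB97M-V/def2-TZVP//B3LYP-D3(BJ)/def2-SVP in the gas phase. The enthalpy of activation is the difference in enthalpy between the saddle point and the starting molecules, that is, electronic energy plus zero-point and thermal contributions. For this step it comes out as a 17.3 kcal/mol barrier in enthalpy above the separated molecules at ωB97M-V/def2-TZVP//B3LYP-D3(BJ)/def2-SVP in the gas phase. The free energy is next, and here going from electronic energy to free energy (harmonic, 1 atm) at B3LYP-D3(BJ)/def2-SVP in the gas phase raises the barrier, counted from the separated molecules, by 14.8 kcal/mol. The resulting number is a 30.9 kcal/mol barrier in free energy (harmonic, 1 atm) above the separated molecules at ωB97M-V/def2-TZVP//B3LYP-D3(BJ)/def2-SVP in the gas phase. Treating the low modes differently, one obtains a 31.9 kcal/mol barrier in free energy (low modes after Grimme, 1 atm) above the separated molecules at ωB97M-V/def2-TZVP//B3LYP-D3(BJ)/def2-SVP in the gas phase. With the other standard state the same treatment yields a 30.0 kcal/mol barrier in free energy (low modes after Grimme, 1 M) above the separated molecules at ωB97M-V/def2-TZVP//B3LYP-D3(BJ)/def2-SVP in the gas phase.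

What do other levels say for the same geometries? Side by side, keeping the structures of the saddle point and of the minima on both sides as B3LYP-D3(BJ)/def2-SVP gave them, the barrier in electronic energy above the separated molecules in the gas phase is 7.7 kcal/mol at B3LYP-D3(BJ)/def2-SVP, 14.7 kcal/mol at M06-2X/def2-TZVP, 9.1 kcal/mol at PBE0-D3(BJ)/def2-TZVP and 16.1 kcal/mol at ωB97M-V/def2-TZVP. Against the level of the geometry itself, in electronic energy in the gas phase, the change from B3LYP-D3(BJ)/def2-SVP to M06-2X/def2-TZVP//B3LYP-D3(BJ)/def2-SVP raises the barrier, counted from the separated molecules, by 7.1 kcal/mol. Likewise, in electronic energy in the gas phase, the change from B3LYP-D3(BJ)/def2-SVP to PBE0-D3(BJ)/def2-TZVP//B3LYP-D3(BJ)/def2-SVP raises the barrier, counted from the separated molecules, by 1.4 kcal/mol.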